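The forecaster judged from the structures, the bonds that change, the level and the medium alone, and it reasoned with no number of the calculation in hand. The step as drawn is `O=S(=O)(c1ccccc1)[CH:5]=[N+:3]=[N-:6].CS[C:1]#[CH:7]>>CS[C:1]1=[CH:7][C@@H:5](S(=O)(=O)c2ccccc2)[N:3]=[N:6]1`. As drawn, from left to right, this step is a 1,3-dipolar cycloaddition of a diazo compound to an alkyne. Partner A is `[N-:6]=[N+:3]=[CH:5]S(=O)(=O)c1ccccc1`, which bears N3, C5 and N6, and partner B is `[CH:7]#[C:1]SC`, which bears C1 and C7. C5 carries the phenylsulfonyl group and a hydrogen and is bonded to N3, and N3 is bonded to the terminal N6. C1 carries the methylthio group, and C7 carries a hydrogen. In the drawn product C5-C7 and N6-C1 are new bonds, C5-N3 drops to a single bond, C7-C1 drops from a triple to a double bond, and a ring of five atoms closes through C1, C7, C5, N3 and N6.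

The forecaster reasoned that the phenylsulfonyl group on C5 would lower the frontier orbitals of partner A, and that the methylthio group on C1 would raise those of partner B. It judged this pairing complementary, and it expected a barrier kept in check by that match. The terminal alkyne should be a comparatively poor partner, and the linear diazo unit would have to distort. The forecaster argued that the donor on C1 should make C7 the electron-rich end of the alkyne, and that C5 would be the site where partner A most wants new bonding. It expected C5-C7 to be the shorter of the two forming bonds at the transition state. N6-C1 was thought to be the lagging bond, because C1 would be left positive by its donor. The forecaster reasoned that the step should release energy and that the partners should be well matched. It concluded that one bond would be advanced enough for the transition state to be central.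

In the calculation, along the path the bonds change in one stage, and the saddle point on that path has a single imaginary frequency of 430i cm-1. The optimised transition state has a C5-C7 distance of 2.18 Å at the transition state. The forecast of 2.22 Å for C5-C7 was 0.04 Å too long, which counts as a hit. Across the other forming bond the same structure has an N6-C1 distance of 2.46 Å. The forecast of 2.60 Å for N6-C1 was 0.14 Å too long, which counts as a hit. The finished ring has a C5-C7 distance of 1.48 Å at the product end of the path and an N6-C1 distance of 1.44 Å.

How high is the climb to this structure? For the energies, the level is ωB97M-V/def2-TZVP//B3LYP-D3(BJ)/def2-SVP in the gas phase and the energies are given in electronic energy with zero-point energy, unless something else is named; a barrier is counted from the complex of the two partners. Bending the partners into their transition-state shapes has its price, and the contact between them pays part of it. The 16.9 kcal/mol of electronic energy to distort partner A, the 7.2 kcal/mol of electronic energy to distort partner B and the electronic interaction energy of -15.9 kcal/mol between them add up to the barrier of 8.2 kcal/mol in electronic energy above the separated molecules at B3LYP-D3(BJ)/def2-SVP in the gas phase. Between the two partners, the electronic distortion energy of partner B at B3LYP-D3(BJ)/def2-SVP in the gas phase, 7.2 kcal/mol, is smaller than that of partner A, 16.9 kcal/mol. From the complex, the climb comes out as a 19.0 kcal/mol barrier in electronic energy with zero-point energy above the complex of the two partners at ωB97M-V/def2-TZVP//B3LYP-D3(BJ)/def2-SVP in the gas phase. The blind forecast of 17.0 kcal/mol for the barrier in electronic energy with zero-point energy above the complex of the two partners at ωB97M-V/def2-TZVP//B3LYP-D3(BJ)/def2-SVP in the gas phase was 2.0 kcal/mol too low, which counts as a hit. The step as a whole comes to a reaction energy of -49.2 kcal/mol in electronic energy with zero-point energy between the minima at the two ends of the path at ωB97M-V/def2-TZVP//B3LYP-D3(BJ)/def2-SVP in the gas phase.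

How far have the bonds come at the saddle point? The bond orders are of Wiberg's kind, in the IAO basis and the charges are IAO charges, at B3LYP-D3(BJ)/def2-SVP. The forming bonds show a bond order of 0.32 for C5-C7 at the transition state and a bond order of 0.21 for N6-C1. The bonds of the two partners show a bond order of 1.30 for C5-N3, a bond order of 2.46 for C7-C1 and a bond order of 2.30 for N6-N3. C5-C7 stands at 30% of its change in bond order, and N6-C1 stands at 19% of its change in bond order. On average the two forming bonds stand at 25% of their change in bond order. As to the look of the transition state, the blind forecast that the transition state would be central does not hold: the transition state is early.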